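I look at what the forecaster looked at. The drawing: `C=C[CH:2]=[O:7].C[O:3][CH:5](C)[CH3:8]>>C[CH:5]=[CH2:8].C=C[CH:2]([OH:7])[O:3]C`. Partner A is `C=C[CH:2]=[O:7]`, which bears C2 and O7, and partner B is `C[O:3][CH:5](C)[CH3:8]`, which bears H8, O3, C5 and C8. The forecaster thought at once of a six-centre group transfer.

I trace that on the drawing. H8 sits on the methyl carbon C8. C8 is joined to C5, and C5 carries the ether oxygen O3. The carbonyl of partner A is C2 double-bonded to O7. Two bonds form and two break. C8-H8 breaks and H8-O7 forms. C5-O3 breaks and O3-C2 forms. C5-C8 rises to a double bond. C2-O7 drops to a single bond. An alkene comes away from partner B.

Now the reasoning, step by step. The forecaster reasoned that H8 would have to depart from an unactivated methyl carbon. It expected C5-O3 to need a great deal of stretching before the alkene could take shape. It thought the vinyl group on C2 would help only marginally. It thought the methyl group on C5 would give modest help. The forecaster concluded that no group would offer much stabilisation. It guessed a figure for the barrier from that reasoning.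

The forecaster judged that the bonds made and lost would leave the step near balanced. It reasoned that a near balanced step should have a central transition state. It pictured C5-O3 stretched there and H8 between C8 and O7. It guessed a length for each of C5-O3 and H8-O7.

I write those down and turn to the calculation. I commit to an order of questions: lengths, then bond orders, then charge, then orbitals, then energy.

I start with the hydrogen, the atom in transit. Its destination is H8-O7 measuring 0.97 Å at the product end of the path. The optimised saddle point has H8-O7 measuring 1.35 Å at the transition state. The forecast of 1.30 Å for H8-O7 is 0.05 Å shorter than the calculated value and counts as a hit.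

Now the bond that the hydrogen leaves. I read C8-H8 measuring 1.10 Å at the reactant end of the path, and then C8-H8 measuring 1.29 Å at the transition state.

Next comes the ether bond. The calculation has C5-O3 measuring 1.42 Å at the reactant end of the path, and then C5-O3 measuring 1.96 Å at the transition state. The forecast of 2.00 Å for C5-O3 is 0.04 Å longer than the calculated value and counts as a hit.

The last length belongs to the bond closing on the carbonyl carbon. Its saddle-point value is O3-C2 measuring 1.65 Å, and its end value is O3-C2 measuring 1.41 Å at the product end of the path.

Lengths are done, so I move to bond orders. Bond orders are Wiberg bond orders in the IAO basis and charges are IAO charges, at B3LYP-D3(BJ)/def2-SVP. How far have the four bonds come? The four forming and breaking bonds have made 52% of their change in bond order on average at the transition state. Beside that stands a synchronicity of 0.89 at the transition state. On the two bonds of changing order I find a bond order of 1.29 for C2-O7 at the transition state and a bond order of 1.29 for C5-C8. Along the path the bonds change in one stage. As for the look of the saddle point, the blind forecast that the transition state would be central holds: the transition state is central.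

Charge is next. Partner B has given up 0.20 e of charge at the transition state, and partner A has taken up 0.20 e of charge at the transition state.

Then the orbitals. Partner A has the LUMO of partner A at -2.0 eV at B3LYP-D3(BJ)/def2-SVP, and partner B has the HOMO of partner B at -6.9 eV at B3LYP-D3(BJ)/def2-SVP. The gap from the HOMO of partner A to the LUMO of partner B at B3LYP-D3(BJ)/def2-SVP, 8.6 eV, is larger than the gap from the HOMO of partner B to the LUMO of partner A at B3LYP-D3(BJ)/def2-SVP, 4.9 eV.

Now the energy, and the convention for it: energies are given in electronic energy at ωB97M-V/def2-TZVP//B3LYP-D3(BJ)/def2-SVP in the gas phase, unless something else is named, and a barrier is counted from the complex of the two partners. Between the two ends of the path I note an 8.8 kcal/mol reaction energy in electronic energy between the minima at the two ends of the path at ωB97M-V/def2-TZVP//B3LYP-D3(BJ)/def2-SVP in the gas phase. At this level, and between these minima, the step is more uphill than the near balance that the forecaster expected.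

What does each partner pay to reach the saddle point? The electronic distortion energy of partner B at B3LYP-D3(BJ)/def2-SVP in the gas phase, 53.8 kcal/mol, is larger than that of partner A, 21.8 kcal/mol. The 21.8 kcal/mol of electronic energy to distort partner A, the 53.8 kcal/mol of electronic energy to distort partner B and the electronic interaction energy of -22.7 kcal/mol between them add up to the barrier of 52.9 kcal/mol in electronic energy above the separated molecules at B3LYP-D3(BJ)/def2-SVP in the gas phase.

One height remains. The calculation arrives at a 63.2 kcal/mol barrier in electronic energy above the complex of the two partners at ωB97M-V/def2-TZVP//B3LYP-D3(BJ)/def2-SVP in the gas phase. The blind forecast of 52.0 kcal/mol for the barrier in electronic energy above the complex of the two partners at ωB97M-V/def2-TZVP//B3LYP-D3(BJ)/def2-SVP in the gas phase lies 11.2 kcal/mol under the calculated value.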